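Step to work through: `C/[N:2]=[C:3](\C1CC1)[N-:8][N+:7]#[C:1]c1ccccc1Cl>>C[n:2]1[c:3](C2CC2)[n:8][n:7][c:1]1-c1ccccc1Cl`. Reading the drawing: N2 carries a methyl group and is double-bonded to C3. C3 carries a cyclopropyl group and is joined to N8. N8 holds the formal minus charge, and its neighbour N7 holds the formal plus charge. N7 is triple-bonded to C1, and C1 carries an ortho-chlorophenyl group. The chain runs N2, C3, N8, N7, C1, and joining its two ends closes the ring. The product as drawn holds a five-membered ring.

As drawn, from left to right, this step is a ring closure of an N-imidoyl nitrile imine to a 4H-1,2,4-triazole.

Bookkeeping: C1-N2 forms, and the drawing shows no bond breaking. The bonds along the chain get redrawn as well: C3-N2 starts double, N8-C3 starts single, and C1-N7 starts triple. All three end up as ring bonds.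

For the notes below, by bond order is meant the Wiberg bond order in the IAO basis, by charge the IAO charge, at B3LYP-D3(BJ)/def2-SVP.

Open questions. How close are C1 and N2 at the transition state? How far has the new bond come there? What has happened to the three chain bonds by then? What charges do the two closing atoms carry? How high is the barrier, and where does the step end?

The saddle point in the calculation has a single imaginary frequency of 173i cm-1. Its geometry places C1-N2 at 2.47 Å at the transition state, against C1-N2 at 1.38 Å at the product end of the path. On the new bond itself, the transition state has C1-N2 with a bond order of 0.18 at the transition state, and C1-N2 stands at 12% of its change in bond order. Along the chain, the same structure has C3-N2 with a bond order of 1.70, N8-C3 with a bond order of 1.12 and C1-N7 with a bond order of 2.18. This is an early transition state.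

Now the two closing atoms. The reactant has N2 with a charge of -0.37 e at the reactant end of the path and C1 with a charge of 0.08 e. The saddle point has N2 with a charge of -0.35 e at the transition state and C1 with a charge of 0.14 e.

On to the energies: energies are given in electronic energy at ωB97M-V/def2-TZVP//B3LYP-D3(BJ)/def2-SVP in the gas phase and a barrier is counted from the reactant at its lowest located minimum, unless something else is named. The climb to the transition state comes out as a barrier of 4.1 kcal/mol at ωB97M-V/def2-TZVP//B3LYP-D3(BJ)/def2-SVP in the gas phase, in electronic energy, above the reactant at its lowest located minimum. The step closes with a -63.6 kcal/mol reaction energy at ωB97M-V/def2-TZVP//B3LYP-D3(BJ)/def2-SVP in the gas phase, in electronic energy, between the reactant and the product, each at its lowest located minimum.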